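Two bonds have to go in `C[C:2]1=[C:3](c2ccncc2)[C@@H:4]2CC[C@H:6]1[C:7]2=[O:1]>>C[C:2]1=[CH:6]CC[CH:4]=[C:3]1c1ccncc1.[C-:7]#[O+:1]`: C4-C7 and C6-C7. Both tie the carbonyl carbon C7 to the ring, and the drawing marks no new bond between separate fragments. Reading the ketone as a chemist who makes such things, I see C7 bridging C4 and C6, with O1 double-bonded to it. C4 is bonded to C3 and C6 is bonded to C2, and C2-C3 is drawn as a double bond, with the methyl group on C2 and the pyridine ring on C3. Two methylene carbons join C4 and C6 on the other side. These atoms make up a six-membered ring, and that ring stays whole in the product.

Once C7 has left with O1 as carbon monoxide, the electrons have to be redrawn. C7-O1 rises to a triple bond. C4-C3 rises to a double bond. C2-C6 rises to a double bond. C3-C2 drops to a single bond. The product ring therefore carries two double bonds, with the pyridine ring still on C3 and the methyl group still on C2.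

The step drawn here, read from left to right, is a cheletropic loss of carbon monoxide from a cyclic ketone to a diene.

Three things are open. How high is the saddle point above the ketone? What does it cost to reach the diene and free carbon monoxide as separate molecules? And how much do those numbers depend on the level of theory?

The saddle point and the minima on both sides were optimised at B3LYP-D3(BJ)/def2-SVP, and every other level here is a single point on those structures.

What follows is electronic energy at B3LYP-D3(BJ)/def2-SVP in the gas phase, with each barrier counted from the reactant at its lowest located minimum, wherever nothing else is named. For the way up to the saddle point, the calculation gives a 37.8 kcal/mol barrier in electronic energy above the reactant at its lowest located minimum at B3LYP-D3(BJ)/def2-SVP in the gas phase. The other side of the step, the diene plus carbon monoxide, comes with a reaction energy of 13.9 kcal/mol in electronic energy between the separate, relaxed molecules of the two sides at B3LYP-D3(BJ)/def2-SVP in the gas phase.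

Now the same structures go to the first of the two single-point levels. The saddle point there stands at a 43.2 kcal/mol barrier in electronic energy above the reactant at its lowest located minimum at ωB97X-D/6-311+G(d,p)//B3LYP-D3(BJ)/def2-SVP in the gas phase. The products on that level come with a reaction energy of 13.4 kcal/mol in electronic energy between the separate, relaxed molecules of the two sides at ωB97X-D/6-311+G(d,p)//B3LYP-D3(BJ)/def2-SVP in the gas phase. Going from B3LYP-D3(BJ)/def2-SVP to ωB97X-D/6-311+G(d,p)//B3LYP-D3(BJ)/def2-SVP, in electronic energy in the gas phase, raises the barrier, counted from the reactant at its lowest located minimum, by 5.4 kcal/mol.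

The last level keeps the same structures once again and changes the basis set. Here the calculation has a 42.9 kcal/mol barrier in electronic energy above the reactant at its lowest located minimum at ωB97X-D/def2-TZVP//B3LYP-D3(BJ)/def2-SVP in the gas phase. For the products it has a reaction energy of 12.4 kcal/mol in electronic energy between the separate, relaxed molecules of the two sides at ωB97X-D/def2-TZVP//B3LYP-D3(BJ)/def2-SVP in the gas phase. Going from B3LYP-D3(BJ)/def2-SVP to ωB97X-D/def2-TZVP//B3LYP-D3(BJ)/def2-SVP, in electronic energy in the gas phase, raises the barrier, counted from the reactant at its lowest located minimum, by 5.1 kcal/mol.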